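A: The forecaster saw the two drawn structures, `[H]/N=[C:2]1\OC(=C)[CH:5]1[CH2:7][CH:1]=O` and `[H]/N=C(/C=O)OC(=C)C=C`, the list of bonds that change, and the method. It saw no energy and no geometry.

B: What do the drawings say by themselves?

A: The reactant has a four-membered ring of one oxygen and three carbons. C2 carries the imine nitrogen, and C5 carries a side chain. That chain is the methylene C7 and then the formyl carbon C1. In the product the ring is open. C2-C5 breaks, C1-C7 breaks, C2-C1 forms, and C5-C7 rises to a double bond. The formyl group has moved from C7 to C2.

B: How did the forecaster get from there to a barrier?

A: The forecaster reasoned that a shift of a carbon group of this kind lacks support from orbital symmetry, so it expected a hard process. It thought that opening the small ring should soften this. It also expected help from a product that it judged to be well stabilised, and it argued that a formyl group should migrate more easily than a plain alkyl group. The forecaster concluded that the barrier should lie below that of a simple alkyl shift.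

B: And the geometry?

A: The forecaster pictured both C1-C7 and C2-C1 as well stretched at the saddle point, and it expected C2-C1 to be the slightly longer of the two. It judged that the bond changes would be roughly midway, so the transition state should be central.

B: Then the calculated structure. What does the saddle point look like?

A: The reacting atoms C1, C2, C5 and C7 form a ring of four atoms there. The optimised saddle point has C2-C1 measuring 1.89 Å at the transition state. The forecast of 2.20 Å for C2-C1 was 0.31 Å too long.

B: And the bond that lets the formyl group go?

A: It starts with C1-C7 measuring 1.51 Å at the reactant end of the path, and the saddle point shows C1-C7 measuring 1.74 Å at the transition state. On this bond, the forecast of 2.10 Å for C1-C7 was 0.36 Å too long.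

B: What of the ring bond?

A: C1-C7 at the transition state, 1.74 Å, is shorter than C2-C5, 2.11 Å.

B: How far have the bonds come, by bond order?

A: A convention to begin with: bond orders are Wiberg bond orders in the IAO basis and charges are IAO charges, at B3LYP-D3(BJ)/def2-SVP. By that count, C2-C1 has covered 52% of the way to its product bond order at the transition state, and C1-C7 has covered 36% of the way to its product bond order. For the ring bond, C2-C5 has covered 73% of the way to its product bond order. Over the set, the three forming and breaking bonds have made 54% of their change in bond order on average. As to where the saddle point lies, the blind forecast that the transition state would be central holds: the transition state is central.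

B: That leaves the height. How is it counted?

A: Barriers are counted from the minimum at the reactant end of the path; unless something else is named they are given in electronic energy, in the gas phase, at ωB97M-V/def2-TZVP//B3LYP-D3(BJ)/def2-SVP. The climb from the ring compound comes out as a barrier in electronic energy above the minimum at the reactant end of the path at ωB97M-V/def2-TZVP//B3LYP-D3(BJ)/def2-SVP in the gas phase that comes to 77.8 kcal/mol. The blind forecast of 38.0 kcal/mol for the barrier in electronic energy above the minimum at the reactant end of the path at ωB97M-V/def2-TZVP//B3LYP-D3(BJ)/def2-SVP in the gas phase was 39.8 kcal/mol too low.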